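The three-atom partner `Cl[C:1]#[N+:8][O-:9]` carries a chlorine on its carbon end C1, while its other end is the formally negative oxygen O9, with the formally positive nitrogen N8 between them. The alkene `C[C:6](C)=[CH:3]Cl` has unlike ends: C6 bears two methyl groups, and C3 bears one hydrogen and one chlorine. Two orientations are open. In the chloro-bearing carbon at carbon path C1-C3 forms and O9-C6 forms, giving `C[C:6]1(C)[O:9][N:8]=[C:1](Cl)[C@H:3]1Cl`. In the chloro-bearing carbon at oxygen path C1-C6 forms and O9-C3 forms, giving `CC1(C)C(Cl)=NO[C@H]1Cl`. Each product is a five-membered ring that holds the oxygen, the nitrogen and three carbon atoms. The two products differ in which alkene carbon is attached to the ring oxygen.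

From the structures alone, the forecaster reasoned that the carbon-carbon bond would run ahead of the carbon-oxygen bond. The alkene carbon bound for oxygen should then carry some positive charge on the way. The forecaster thought that two methyl groups on C6 would support such a charge better than the hydrogen and chlorine on C3. It reasoned that the frontier orbitals would pair C3 with C1. The forecaster argued that space would point the same way, with the slim oxygen expected to reach the dimethyl carbon more readily than the chlorinated C1 would. The forecaster expected that the path joining C1 to C3 would have the clearly lower barrier, by a margin it thought usual where both effects align.

A convention comes before any energy: unless something else is named, an energy here is an electronic energy at ωB97M-V/def2-TZVP on geometries from B3LYP-D3(BJ)/def2-SVP in the gas phase, and a barrier is counted from the separated molecules. On the ranking of the two barriers, the blind forecast that the chloro-bearing carbon at carbon path would have the lower barrier holds: the barrier in electronic energy above the separated molecules at ωB97M-V/def2-TZVP//B3LYP-D3(BJ)/def2-SVP in the gas phase on the chloro-bearing carbon at oxygen path, 12.9 kcal/mol, is higher than that on the chloro-bearing carbon at carbon path, 10.7 kcal/mol. The blind forecast of 4.0 kcal/mol for the gap by which the chloro-bearing carbon at carbon path would lie below the other, both barriers taken in electronic energy above the separated molecules at ωB97M-V/def2-TZVP//B3LYP-D3(BJ)/def2-SVP in the gas phase, came out 1.8 kcal/mol too large, which counts as a hit.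

The two saddle points can now be inspected, each with its reacting atoms in a ring of five. The optimised structure of one orientation shows lengths of 2.26 Å for C1-C3 and 2.44 Å for O9-C6 at the transition state of the chloro-bearing carbon at carbon path. For the state of these bonds, the bond orders are of Wiberg's kind, in the IAO basis, at B3LYP-D3(BJ)/def2-SVP. By that count C1-C3 has made 25% of its change in bond order at the transition state of the chloro-bearing carbon at carbon path, and O9-C6 has made 19% of its change in bond order. The other orientation has lengths of 2.25 Å for C1-C6 and 2.43 Å for O9-C3 at the transition state of the chloro-bearing carbon at oxygen path. There C1-C6 has made 27% of its change in bond order, and O9-C3 has made 19% of its change in bond order. As for the position along the path, the transition state is early in both paths.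

Next comes the energy of the products. In the calculation, the reaction energy in electronic energy between the separate, relaxed molecules of the two sides at ωB97M-V/def2-TZVP//B3LYP-D3(BJ)/def2-SVP in the gas phase on the chloro-bearing carbon at carbon path, -60.5 kcal/mol, and that on the chloro-bearing carbon at oxygen path, -61.0 kcal/mol, are about the same. At the level of the geometries themselves, the barrier in electronic energy above the separated molecules at B3LYP-D3(BJ)/def2-SVP in the gas phase on the chloro-bearing carbon at carbon path, 5.8 kcal/mol, is lower than that on the chloro-bearing carbon at oxygen path, 7.1 kcal/mol. Returning to the barriers from the common zero, the barrier in electronic energy above the separated molecules at ωB97M-V/def2-TZVP//B3LYP-D3(BJ)/def2-SVP in the gas phase of the chloro-bearing carbon at oxygen path lies 2.2 kcal/mol above that of the chloro-bearing carbon at carbon path. On these computed barriers the chloro-bearing carbon at carbon path is favoured over the chloro-bearing carbon at oxygen path, of the paths computed.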